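The bonds that have to form in `C[C:5](=[O:4])[C:2](C1CCCC1)=[C:8]=[O:6].C[CH:1]=[O:10]>>C[C:5]1=[C:2](C2CCCC2)[C:8](=[O:6])[O:10][C@@H:1](C)[O:4]1` are O4-C1 and C8-O10. Around them the drawing shifts its double bonds. O4-C5 drops to a single bond, C2-C8 drops to a single bond, C1-O10 drops to a single bond, and C5-C2 rises to a double bond. The methyl group stays on C5, the cyclopentyl group stays on C2, and O6 stays on C8. C1 ends up as the carbon between O4 and O10. The drawn product carries a six-membered ring with two oxygens in it.

The step drawn here, read from left to right, is a [4+2] cycloaddition of an alpha-oxoketene with a carbonyl compound to a 1,3-dioxin-4-one.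

So let us ask how high the saddle point between these two partners stands. Which number do we mean when we say "the barrier", and how far apart do the candidates lie? We need a convention to start from, and the level is ωB97M-V/def2-TZVP//B3LYP-D3(BJ)/def2-SVP in the gas phase and the energies are given in electronic energy, unless something else is named; a barrier is counted from the separated molecules. On that footing the step faces a barrier in electronic energy above the separated molecules at ωB97M-V/def2-TZVP//B3LYP-D3(BJ)/def2-SVP in the gas phase that comes to 7.0 kcal/mol.

Now we keep the same saddle point and go through the kinds of energy one at a time. Zero-point energy brings us to a barrier in electronic energy with zero-point energy above the separated molecules at ωB97M-V/def2-TZVP//B3LYP-D3(BJ)/def2-SVP in the gas phase that comes to 8.7 kcal/mol. The enthalpy of activation is the enthalpy of the saddle point minus that of the separated molecules. For this step we write down a barrier in enthalpy above the separated molecules at ωB97M-V/def2-TZVP//B3LYP-D3(BJ)/def2-SVP in the gas phase that comes to 8.1 kcal/mol. Free energy is the next entry on the board, as a barrier in free energy (harmonic, 1 atm) above the separated molecules at ωB97M-V/def2-TZVP//B3LYP-D3(BJ)/def2-SVP in the gas phase that comes to 20.8 kcal/mol. The treatment of the low modes is a further choice, and with it we have a barrier in free energy (low modes after Grimme, 1 atm) above the separated molecules at ωB97M-V/def2-TZVP//B3LYP-D3(BJ)/def2-SVP in the gas phase that comes to 21.5 kcal/mol. Then comes the standard state, where we note a barrier in free energy (harmonic, 1 M) above the separated molecules at ωB97M-V/def2-TZVP//B3LYP-D3(BJ)/def2-SVP in the gas phase that comes to 18.9 kcal/mol, and beside it a barrier in free energy (low modes after Grimme, 1 M) above the separated molecules at ωB97M-V/def2-TZVP//B3LYP-D3(BJ)/def2-SVP in the gas phase that comes to 19.6 kcal/mol.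

What happens if we leave the geometries alone and change only the method of the energy? On the geometries optimised at B3LYP-D3(BJ)/def2-SVP, the saddle point's and those of the minima on both sides, the barrier in electronic energy above the separated molecules in the gas phase comes to 2.9 kcal/mol at B3LYP-D3(BJ)/def2-SVP, 6.7 kcal/mol at B3LYP-D3(BJ)/def2-TZVP, 9.1 kcal/mol at M06-2X/def2-TZVP, 9.2 kcal/mol at ωB97X-D/def2-TZVP and 7.0 kcal/mol at ωB97M-V/def2-TZVP. Taking these in turn, in electronic energy in the gas phase, the change from B3LYP-D3(BJ)/def2-SVP to B3LYP-D3(BJ)/def2-TZVP//B3LYP-D3(BJ)/def2-SVP raises the barrier, counted from the separated molecules, by 3.8 kcal/mol. Next, in electronic energy in the gas phase, the change from B3LYP-D3(BJ)/def2-SVP to M06-2X/def2-TZVP//B3LYP-D3(BJ)/def2-SVP raises the barrier, counted from the separated molecules, by 6.3 kcal/mol. And in electronic energy in the gas phase, the change from B3LYP-D3(BJ)/def2-SVP to ωB97X-D/def2-TZVP//B3LYP-D3(BJ)/def2-SVP raises the barrier, counted from the separated molecules, by 6.3 kcal/mol.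

One question remains on the board: what do the continuum models do to the same saddle point? Going from the gas phase to a conductor-like polarizable continuum model of toluene at B3LYP-D3(BJ)/def2-SVP, in electronic energy, raises the barrier, counted from the separated molecules, by 1.4 kcal/mol, and going from the gas phase to the SMD (solvation model based on density) continuum model of toluene at B3LYP-D3(BJ)/def2-SVP, in electronic energy, raises the barrier, counted from the separated molecules, by 1.4 kcal/mol. For the polar partner of that pair on our list, going from the gas phase to a conductor-like polarizable continuum model of acetonitrile at B3LYP-D3(BJ)/def2-SVP, in electronic energy, raises the barrier, counted from the separated molecules, by 2.7 kcal/mol, and going from the gas phase to the SMD (solvation model based on density) continuum model of acetonitrile at B3LYP-D3(BJ)/def2-SVP, in electronic energy, raises the barrier, counted from the separated molecules, by 2.1 kcal/mol.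

Where does the step lead us, then? The path ends with a reaction energy in electronic energy between the minima at the two ends of the path at B3LYP-D3(BJ)/def2-SVP in the gas phase that comes to -29.1 kcal/mol. We close on a reaction energy in electronic energy between the minima at the two ends of the path at ωB97M-V/def2-TZVP//B3LYP-D3(BJ)/def2-SVP in the gas phase that comes to -29.0 kcal/mol.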